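`COC(=O)[C@@:9]12C[C@H](Br)[C@@H:2]([CH:4]=[CH:3]1)[O:5][C:1]2=O`

Read off the drawing, C9 carries a methyl ester and the lactone carbonyl carbon C1, and the ring carbon next to C2 carries a bromine: `COC(=O)[C@@:9]12C[C@H](Br)[C@@H:2]([CH:4]=[CH:3]1)[O:5][C:1]2=O>>COC(=O)[C:9]1=[CH:3][CH:4]=[CH:2][C@@H](Br)C1.O=[C:1]=[O:5]`.

As drawn, from left to right, this step is a retro-Diels-Alder loss of carbon dioxide from the bicyclic adduct of a 2-pyrone and an alkene.

In the reactant `COC(=O)[C@@:9]12C[C@H](Br)[C@@H:2]([CH:4]=[CH:3]1)[O:5][C:1]2=O`, C9 and C2 are the two bridgeheads, and three bridges of two atoms each link them: C1 with O5, C3 with C4, and a methylene with the bromine-bearing carbon. C2 carries one hydrogen and C9 none, and the methylene is bonded to C9. Two single bonds break, C9-C1 and C2-O5. The pair C1 and O5 ends up in `O=[C:1]=[O:5]`, where O5-C1 rises to a double bond beside the carbonyl oxygen that C1 already has. In the other product, `COC(=O)[C:9]1=[CH:3][CH:4]=[CH:2][C@@H](Br)C1`, C9-C3 rises to a double bond, C4-C2 rises to a double bond, and C3-C4 drops to a single bond. This product is a six-membered ring. The methyl ester stands on C9, now a double-bond carbon, and C3, C4 and C2 each carry one hydrogen.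

The structures are the gas-phase ones throughout, and a solvent model is laid on them in single-point calculations; every barrier here is an electronic energy at B3LYP-D3(BJ)/def2-SVP; each barrier stands above the reactant at its lowest located minimum. This step's barrier stands at 30.8 kcal/mol in the gas phase and at 29.7 kcal/mol in a conductor-like polarizable continuum model of acetonitrile; that makes a shift of -1.1 kcal/mol. Across the 400 steps counted in this class, the barrier shifts by a median of -1.8 kcal/mol, in eight of ten steps by -2.4 kcal/mol to -0.8 kcal/mol; this step belongs to those counted and lies within that span. With a further step of the class in view, take 1.8 kcal/mol off its barrier in the gas phase to estimate the one in the conductor-like model of acetonitrile, the margin being 1.0 kcal/mol (so far does the span reach from its median); what the margin covers is the shift's spread among the counted steps, not a model's error; more than half of the median shift is margin here (1.0 kcal/mol of 1.8 kcal/mol): the direction carries to a further step, the size much less so. Taking this step as the case, 30.8 kcal/mol less 1.8 kcal/mol is 29.0 kcal/mol, and the calculation in the conductor-like model of acetonitrile has 29.7 kcal/mol, and that leaves 0.7 kcal/mol, inside the margin; without the 1.8 kcal/mol of the rule the gap is 1.1 kcal/mol. With the geometries unchanged, a better level, ωB97M-V/def2-TZVP, gives this step a gas-phase barrier of 38.0 kcal/mol.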